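The forecaster thought of a proton shuttle on seeing `C(=c1/[nH]c(=O)c([nH:8][c:3]1=[O:9])=C)/c1c2ccccc2[nH]c1.C[OH:6]>>[n:8]1[c:3](/c(=C/c2c[nH]c3c2cccc3)[nH]c(=O)c1=C)[OH:9].C[OH:6]`. What happens here is a proton shift from a nitrogen to the oxygen of the carbonyl group beside it, with methanol carrying the proton. The forecaster was shown the structures, the changing bonds, the method and what was asked, but no number.

The substrate `[c:3]1(=[O:9])[nH:8]c(=C)c([nH]/c1=C\c1c[nH]c2ccccc21)=O` is built on a six-membered ring with two nitrogens and two carbonyl groups. N8 carries H8 and is bonded to C3, and C3 carries O9 as its carbonyl oxygen. The other ring neighbour of N8 bears an exocyclic methylene group. The other ring neighbour of C3 has an exocyclic double bond to a carbon that carries an indole ring. The methanol `C[OH:6]` holds H6 on O6. In the product `[n:8]1c(c([nH]/c(=C\c2c3c(cccc3)[nH]c2)[c:3]1[OH:9])=O)=C` O9 bears the former H6 and N8 bears no hydrogen, and the methanol `C[OH:6]` holds the former H8 on O6. O9-H6 and H8-O6 form. N8-H8 and H6-O6 break. N8-C3 rises to a double bond, and C3-O9 becomes single.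

The forecaster pictured a closed arrangement through N8, C3, O9, H6, O6 and H8. The forecaster reasoned that only protons should move and that methanol should come back unchanged. The forecaster judged that the cost should lie mainly in sacrificing one amide group and in bending the two transfers. The forecaster thought the methanol bridge should greatly lower the barrier against a direct four-centre shift. The forecaster reasoned that a simple amide with one protic helper should serve as the reference for the electronic barrier. The better basicity of methanol and the conjugated ring should take a little off that reference. Loss of zero-point energy in the moving protons should lower the barrier further, and the tighter cyclic transition state should add a small entropy penalty. The forecaster reasoned that the transition state should look somewhat product-like because the step should be endothermic. The forecaster expected the carbonyl oxygen to be the basic site and to have largely captured H6. That should make O9-H6 fairly short. The forecaster expected N8-H8 to be clearly stretched with H8 partway to O6.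

Now to the calculation. OrbMol v2 (a neural network potential) supplied both energies and geometries. The potential approximates ωB97M-V/def2-TZVPD. A small network trained on similar steps at the potential's target DFT level corrected each electronic energy. Counting starts at the two partners' complex, with gas-phase free energy (298 K and 1 atm, low modes after Grimme). The overall balance of the step is an energy change of 8.5 kcal/mol, from one end of the path to the other, the products staying together as one complex. The climb itself comes to an activation barrier of 15.4 kcal/mol. The blind forecast of 17.0 kcal/mol for the barrier lay 1.6 kcal/mol too high. One conformer and arrangement of the partners was followed, and a lower one is not ruled out.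

GFN2-xTB supplied the bond orders, of Wiberg's kind. The two bonds that form carry an O9-H6 bond order of 0.41 at the transition state and an H8-O6 bond order of 0.47. The two that break carry an N8-H8 bond order of 0.40 and an H6-O6 bond order of 0.42. Within the ring, the computation returns an N8-C3 bond order of 1.43 and a C3-O9 bond order of 1.35.

Lengths come next, beginning with the methanol hydroxyl, which shows an H6-O6 length of 0.97 Å at the path's reactant end and H6-O6 at 1.21 Å at the saddle. The bond that gives the carbonyl oxygen its hydrogen shows O9-H6 at 0.99 Å at the end of the path and O9-H6 at 1.21 Å at the transition state. The forecast of 1.17 Å for O9-H6 lay 0.04 Å too short. The bond that gives O6 its new hydrogen shows an H8-O6 separation of 0.98 Å at the end of the path and H8-O6 at 1.20 Å at the transition state. O9-H6 at the saddle, 1.21 Å, and H8-O6, 1.20 Å, are about the same. The bond that breaks at the ring nitrogen shows an N8-H8 length of 1.02 Å at the reactant end of the path and N8-H8 at 1.30 Å at the saddle point. The forecast of 1.28 Å for N8-H8 ended up 0.02 Å too short. The thermal terms were taken from the potential without the correction.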